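`C[C:2]1=[CH:5]C[CH:4]=[CH:7]1.c1coc([CH:1]=[O:3])n1`

Student: What happens to this cycloaddition when the group on C1 is changed from oxazol-2-yl to 1,3-dioxolan-2-yl?

Tutor: Let us begin with the drawing and take it slowly. Here is the oxazol-2-yl reaction: `C[C:2]1=[CH:5]C[CH:4]=[CH:7]1.c1coc([CH:1]=[O:3])n1>>C[C:2]1=[CH:7][C@@H:4]2C[C@H:5]1[O:3][C@H:1]2c1ncco1`. The diene `C[C:2]1=[CH:5]C[CH:4]=[CH:7]1` is a five-membered ring with a methyl group on C2, and C2 stands next to C5. The atoms C4 and C5 are the two ends of the diene. The aldehyde `[O:3]=[CH:1]c1ncco1` brings C1 and O3 to those ends. Two bonds form, C4-C1 and C5-O3, while C1-O3, C2-C5 and C4-C7 drop to single bonds and C2-C7 rises to a double bond. The varied group stands directly on C1, an atom that takes on a new bond. In the other member the aldehyde is `O=CC1OCCO1`, with the 1,3-dioxolan-2-yl group in that same place.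

From the structures one would expect the oxazol-2-yl ring to conjugate with the carbonyl and extend the acceptor system. That should lower the empty orbital of the carbonyl and make C1 a better electrophile. The forecaster reasoned that the saturated 1,3-dioxolan-2-yl group could only withdraw inductively. The forecaster concluded that the oxazol-2-yl member should have the lower barrier. The forecaster guessed a size for that gap as well.

Unless the sentence names something else, read every energy as electronic energy at ωB97M-V/def2-TZVP on geometries from B3LYP-D3(BJ)/def2-SVP in the gas phase and every barrier as measured from the separated molecules. Each member's transition state is the exo one; the endo paths are not compared here. The blind forecast that the oxazol-2-yl member would have the lower barrier does not hold: the barrier in electronic energy above the separated molecules at ωB97M-V/def2-TZVP//B3LYP-D3(BJ)/def2-SVP in the gas phase for the 1,3-dioxolan-2-yl member, 15.3 kcal/mol, is lower than that for the oxazol-2-yl member, 18.3 kcal/mol. On the size of the gap, the blind forecast of 3.0 kcal/mol for the gap by which the oxazol-2-yl member would lie below the other, both barriers taken in electronic energy above the separated molecules at ωB97M-V/def2-TZVP//B3LYP-D3(BJ)/def2-SVP in the gas phase, came out 6.0 kcal/mol too large. As one figure for the change of group, the barrier in electronic energy above the separated molecules at ωB97M-V/def2-TZVP//B3LYP-D3(BJ)/def2-SVP in the gas phase of the oxazol-2-yl member lies 3.0 kcal/mol above that of the 1,3-dioxolan-2-yl member.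

Now look at each transition state, one bond at a time. The group stands on C1. The bond to ask about now is C4-C1. C4-C1 at the transition state of the 1,3-dioxolan-2-yl member, 1.93 Å, is shorter than that bond at the transition state of the oxazol-2-yl member, 2.04 Å. Then take C5-O3, the new bond at O3. C5-O3 at the transition state of the 1,3-dioxolan-2-yl member, 2.19 Å, is longer than that bond at the transition state of the oxazol-2-yl member, 1.98 Å.

For the next question we need a definition: by bond order is meant the Wiberg bond order in the IAO basis, at B3LYP-D3(BJ)/def2-SVP. How far have the two new bonds come? The mean share of their change in bond order that the two forming bonds have made at the transition state of the 1,3-dioxolan-2-yl member, 42%, and that at the transition state of the oxazol-2-yl member, 47%, are about the same. Looking inside a single member, at the transition state of the 1,3-dioxolan-2-yl member, C4-C1 is further along than C5-O3. How evenly do the two bonds change? The synchronicity at the transition state of the oxazol-2-yl member, 0.94, is larger than that at the transition state of the 1,3-dioxolan-2-yl member, 0.72. Along the path, the transition state is central in both members. At the end of the step, the reaction energy in electronic energy between the separate, relaxed molecules of the two sides at ωB97M-V/def2-TZVP//B3LYP-D3(BJ)/def2-SVP in the gas phase for the oxazol-2-yl member, -13.9 kcal/mol, is higher than that for the 1,3-dioxolan-2-yl member, -17.6 kcal/mol.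

Does the C5-O3 distance at the transition state go with the barrier in this pair?

In this pair the lower barrier in electronic energy above the separated molecules at ωB97M-V/def2-TZVP//B3LYP-D3(BJ)/def2-SVP in the gas phase goes with the longer C5-O3 distance at the transition state.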